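`C/[C:5](C(=O)O)=[C:2](/[OH:1])[C:3](N)=O`

C3-C5 has to be made and C2-C3 has to be broken in `C/[C:5](C(=O)O)=[C:2](/[OH:1])[C:3](N)=O>>[H]/[O+:1]=[C-:2]\[C:5](C)(C(=O)O)[C:3](N)=O`. A carbon-carbon bond forms, a carbon-carbon bond breaks, a carbon-oxygen single bond becomes a double bond and a carbon-carbon double bond becomes a single bond: this pattern the step shares with the other members of its class, steps that start from one molecule, all from a public data set, all recomputed at one level. The class takes in which changing bonds share an atom and leaves out all else in a structure; in size the members go up to 10 non-hydrogen atoms.

The reactant is an open-chain enol whose carbon-carbon double bond joins C2 and C5, and each of these two carbons carries two groups other than hydrogen. C2 bears the hydroxyl oxygen O1 and C3. C3 is the carbonyl carbon of a primary amide, bonded to its carbonyl oxygen and its amino nitrogen. C5 bears a methyl group and a carboxylic acid group. The double bond is drawn with a defined geometry: O1 and the carboxylic acid group stand on one side of it, C3 and the methyl group on the other. The atom shared by the bond made and the bond broken is C3, so the amide group ends up on C5, the neighbour of C2. In the same step C2-O1 rises to a double bond and C2-C5 drops to a single bond. At the saddle point C2, C3 and C5 form a three-membered ring, and O1 lies outside it. In the product C5 is a carbon with four carbon substituents: the methyl group, the carboxylic acid group, the amide carbon C3 and C2. C2 now bears O1 and C5 alone and carries a formal negative charge, while O1 bears a hydrogen and a formal positive charge, that hydrogen being drawn on the same side of the new double bond as C5.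

Measured from the minimum at the reactant end of the path, the two barriers share one level, B3LYP-D3(BJ)/def2-SVP, which also gave geometries and harmonic frequencies; the gas counts as ideal, 1 atm, 298.15 K; in this class one molecule passes through the saddle point. A free energy of activation holds more than the electronic barrier: the changes in zero-point energy and thermal enthalpy, and the entropy change times minus the temperature. In free energy the barrier of this step reads 77.8 kcal/mol, in electronic energy 78.9 kcal/mol: they differ by the correction, -1.1 kcal/mol. Counted over 65 of the class's steps, the correction has a median of -1.3 kcal/mol; the middle four fifths reach from -2.2 kcal/mol to -0.6 kcal/mol; the step told here lies inside that range. An estimate for a further step of the class: its electronic barrier with 1.3 kcal/mol taken off, give or take 0.9 kcal/mol; at least four counted steps in five bear that out. The rule's answer for this step is 77.6 kcal/mol, the calculated barrier 77.8 kcal/mol; they part by 0.2 kcal/mol: inside the margin.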